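`CC(C)C[C:9]1=[CH:6][C:7](=[O:3])[C:2](=[O:4])[O:8]1`

An isobutyl group sits on C9 and a single hydrogen on C6, next to the reacting atoms of the reaction as drawn, `CC(C)C[C:9]1=[CH:6][C:7](=[O:3])[C:2](=[O:4])[O:8]1>>CC(C)C[C:9]([CH:6]=[C:7]=[O:3])=[O:8].[C-:2]#[O+:4]`. The step drawn here, read from left to right, is a loss of carbon monoxide from a furan-2,3-dione to an alpha-oxoketene. The reactant `CC(C)C[C:9]1=[CH:6][C:7](=[O:3])[C:2](=[O:4])[O:8]1` is a five-membered ring of four carbons and one oxygen. Within it, O8 joins C9 to C2, C2 carries the exocyclic oxygen O4, and C7 carries the exocyclic oxygen O3. C2 and C7 are directly bonded, which makes two adjacent carbonyl groups. C9 and C6 share the carbon-carbon double bond of the ring. Two molecules stand on the product side. One is the open chain `CC(C)C[C:9](=[O:8])[CH:6]=[C:7]=[O:3]`, in which C9 is a ketone carbon bearing O8 and the isobutyl group, and C7 is the middle carbon of a ketene unit spanning C6, C7 and O3. The other is carbon monoxide, `[C-:2]#[O+:4]`, made up of C2 and O4, drawn with a triple bond and a formal charge on each atom. Two bonds break: O8-C2 and C2-C7. No bond joins a new pair of atoms. O8-C9 rises to a double bond, C7-C6 rises to a double bond, and C6-C9 drops to a single bond. Each reaction energy is taken between the separate, relaxed molecules of the two sides; the geometries come from B3LYP-D3(BJ)/def2-SVP and stay the same at both levels; electronic energies in the gas phase are used throughout. This step's reaction energy reads 18.1 kcal/mol at B3LYP/def2-SVP and 21.5 kcal/mol at B3LYP-D3(BJ)/def2-SVP; that is a shift of +3.4 kcal/mol. Within the class, over 350 counted steps, the median shift is +3.0 kcal/mol and eight of ten fall between +2.6 kcal/mol and +3.2 kcal/mol; this step, one of those counted, lies over that span. On a further step of the class, its reaction energy at B3LYP/def2-SVP plus 3.0 kcal/mol stands for the one at B3LYP-D3(BJ)/def2-SVP; 0.4 kcal/mol is the margin, that span's farthest reach from its median; the margin tells how well the one level can stand in for the other in this class, not how accurate either is. Worked on this step, 18.1 kcal/mol plus 3.0 kcal/mol makes 21.1 kcal/mol; the calculation at B3LYP-D3(BJ)/def2-SVP has 21.5 kcal/mol; the two values lie 0.4 kcal/mol apart, inside the margin; a step beyond the span's end nearer the median can still lie inside the margin, which is the span's longer side. With the geometries unchanged, a better level, ωB97M-V/def2-TZVP, gives this step a reaction energy of +14.3 kcal/mol.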